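The drawn reaction is `[N-:5]=[N+:4]=[O:1].CC(C)O[C:6]1=[CH:2]CCCC1>>CC(C)O[C@:6]12CCCC[C@H:2]1[N:5]=[N:4][O:1]2`. An isopropoxy group sits on C6 through its oxygen, C2 next to it carries one hydrogen, and both atoms lie in a six-membered ring. The other partner is an open chain of three atoms, N5, N4 and O1, with the formal plus charge on N4 and the formal minus on N5. Which bonds must change? O1-C6 forms and N5-C2 forms, which closes a five-membered ring onto the six-membered one. C6-C2 drops to a single bond, and O1-N4 drops to a single bond.

As drawn, from left to right, this step is a 1,3-dipolar cycloaddition of nitrous oxide to an alkene.

How willing is the three-atom partner to react? The forecaster reasoned that this partner was a poor one because both its end atoms were electronegative. It reasoned that its frontier orbitals lay low and far apart. The isopropoxy group was thought to make C2 nucleophilic and C6 electrophilic. The forecaster expected this help to bring the barrier down, but it judged the partner's reluctance to give up its linear form the stronger effect. For the overall energy, the forecaster reasoned that two new bonds would outweigh the lost carbon-carbon pi bond. It expected that gain to be trimmed because the partner's bonds were strong and the new nitrogen-oxygen single bond was weak. The lost conjugation of the oxygen with the double bond should trim it further, and the fully substituted C6 should do the same.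

How high is the climb, then? What follows is electronic energy at ωB97M-V/def2-TZVP on geometries from B3LYP-D3(BJ)/def2-SVP in the gas phase, with each barrier counted from the separated molecules, wherever nothing else is named. The saddle point stands at a barrier of 28.1 kcal/mol at ωB97M-V/def2-TZVP//B3LYP-D3(BJ)/def2-SVP in the gas phase, in electronic energy, above the separated molecules. The blind forecast of 24.0 kcal/mol for the barrier in electronic energy above the separated molecules at ωB97M-V/def2-TZVP//B3LYP-D3(BJ)/def2-SVP in the gas phase was 4.1 kcal/mol too low.

Is the separated pair the only place to start counting? A second starting point exists, and for it the same saddle point carries a barrier of 32.3 kcal/mol at ωB97M-V/def2-TZVP//B3LYP-D3(BJ)/def2-SVP in the gas phase, in electronic energy, above the complex of the two partners. The distance between the two zeros can also be asked of the method that made the geometries. Counted from the complex of the two partners the barrier in electronic energy at B3LYP-D3(BJ)/def2-SVP in the gas phase is 5.7 kcal/mol higher than counted from the separated molecules. One caution: in a basis of this size each partner borrows the other's basis functions once the two are close, which lowers the complex and the transition state by a few kcal/mol against the separated molecules (basis-set superposition).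

What, then, does the choice of method do to one and the same set of structures? Here the sceptic has to look at each method in turn. Keeping the structures of the saddle point and of the minima on both sides as B3LYP-D3(BJ)/def2-SVP gave them, the barrier in electronic energy above the separated molecules in the gas phase is 21.5 kcal/mol at B3LYP-D3(BJ)/def2-SVP, 27.2 kcal/mol at M06-2X/6-311+G(d,p), 31.7 kcal/mol at M06-2X/def2-TZVP, 30.8 kcal/mol at ωB97X-D/def2-TZVP and 28.1 kcal/mol at ωB97M-V/def2-TZVP. Taken one pair at a time, going from B3LYP-D3(BJ)/def2-SVP to M06-2X/6-311+G(d,p)//B3LYP-D3(BJ)/def2-SVP, in electronic energy in the gas phase, raises the barrier, counted from the separated molecules, by 5.7 kcal/mol. In the same way, going from B3LYP-D3(BJ)/def2-SVP to M06-2X/def2-TZVP//B3LYP-D3(BJ)/def2-SVP, in electronic energy in the gas phase, raises the barrier, counted from the separated molecules, by 10.2 kcal/mol. The last such pair is this: going from B3LYP-D3(BJ)/def2-SVP to ωB97X-D/def2-TZVP//B3LYP-D3(BJ)/def2-SVP, in electronic energy in the gas phase, raises the barrier, counted from the separated molecules, by 9.3 kcal/mol.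

And what does a surrounding continuum do to the count? Begin with the conductor-like models: going from the gas phase to a conductor-like polarizable continuum model of toluene at B3LYP-D3(BJ)/def2-SVP, in electronic energy, moves the barrier, counted from the separated molecules, by 0.4 kcal/mol: the two values count as about the same, and going from the gas phase to a conductor-like polarizable continuum model of acetonitrile at B3LYP-D3(BJ)/def2-SVP, in electronic energy, moves the barrier, counted from the separated molecules, by 0.9 kcal/mol: the two values count as about the same. The density-based models come next: going from the gas phase to the SMD (solvation model based on density) continuum model of toluene at B3LYP-D3(BJ)/def2-SVP, in electronic energy, moves the barrier, counted from the separated molecules, by 0.9 kcal/mol: the two values count as about the same, and going from the gas phase to the SMD (solvation model based on density) continuum model of acetonitrile at B3LYP-D3(BJ)/def2-SVP, in electronic energy, lowers the barrier, counted from the separated molecules, by 2.2 kcal/mol.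

Where does the step lead? The step ends with a reaction energy of -15.3 kcal/mol at ωB97M-V/def2-TZVP//B3LYP-D3(BJ)/def2-SVP in the gas phase, in electronic energy, between the separate, relaxed molecules of the two sides. The blind forecast of -18.0 kcal/mol for the reaction energy in electronic energy between the separate, relaxed molecules of the two sides at ωB97M-V/def2-TZVP//B3LYP-D3(BJ)/def2-SVP in the gas phase was 2.7 kcal/mol too low. The path carries a reaction energy of -10.1 kcal/mol at ωB97M-V/def2-TZVP//B3LYP-D3(BJ)/def2-SVP in the gas phase, in electronic energy, between the minima at the two ends of the path. The geometry's own method has a reaction energy of -3.2 kcal/mol at B3LYP-D3(BJ)/def2-SVP in the gas phase, in electronic energy, between the minima at the two ends of the path.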